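`c1coc(/[N:7]=[CH:8]/[C:9]2=[C:5]([CH3:4])CCC2)c1`

What can be trusted before any energy is on the table? Only the drawing, so start there. The reactant holds a five-membered carbon ring and a furan ring. In the carbon ring, C5 and C9 are joined by a double bond. C5 bears the methyl carbon C4, and C9 bears the imine carbon C8. C8 is double-bonded to N7, and N7 stands on the furan ring. The step as drawn is `c1coc(/[N:7]=[CH:8]/[C:9]2=[C:5]([CH3:4])CCC2)c1>>c1coc([NH:7]/[CH:8]=[C:9]2/CCC[C:5]2=[CH2:4])c1`.

The step drawn here, read from left to right, is a [1,5] sigmatropic shift of hydrogen from a methyl group, cis to the imine carbon and facing the lone pair of nitrogen, to the nitrogen of a 1-azadiene, giving a dienamine.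

The drawing tells us which bonds are at stake. H4-C4 breaks and the new H4-N7 bond forms. C4-C5 rises to a double bond, and so does C9-C8. C5-C9 drops to a single bond, and so does C8-N7. The furan ring stands on N7 at both ends of the step.

None of this gives a height. What has to be known? How high is the saddle point between these two structures? From which point is that height counted? Does the figure stay put when the method changes and the geometries do not? And where does the step end?

Unless something else is named, an energy here is an electronic energy at ωB97M-V/def2-TZVP on geometries from B3LYP-D3(BJ)/def2-SVP in the gas phase and a barrier is counted from the reactant at its lowest located minimum. On that count, the shift of H4 has a 34.8 kcal/mol barrier at ωB97M-V/def2-TZVP//B3LYP-D3(BJ)/def2-SVP in the gas phase, in electronic energy, above the reactant at its lowest located minimum.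

A careful reader asks next about the zero. The path begins at a minimum of its own, and a count can start from there too. Counted from that end of the path, the same saddle point has a 31.8 kcal/mol barrier at ωB97M-V/def2-TZVP//B3LYP-D3(BJ)/def2-SVP in the gas phase, in electronic energy, above the minimum at the reactant end of the path.

Now the method. Keep the structures, change the functional and basis, and see what each one returns. On the geometries optimised at B3LYP-D3(BJ)/def2-SVP, the saddle point's and those of the minima on both sides, the barrier in electronic energy above the reactant at its lowest located minimum in the gas phase comes to 31.8 kcal/mol at B3LYP-D3(BJ)/def2-SVP, 36.4 kcal/mol at M06-2X/6-31G(d), 29.9 kcal/mol at PBE0-D3(BJ)/def2-SVP, 34.4 kcal/mol at ωB97X-D/6-311+G(d,p) and 34.8 kcal/mol at ωB97M-V/def2-TZVP.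

What does each change amount to against the level that supplied the geometries? Take them one at a time. Going from B3LYP-D3(BJ)/def2-SVP to M06-2X/6-31G(d)//B3LYP-D3(BJ)/def2-SVP, in electronic energy in the gas phase, raises the barrier, counted from the reactant at its lowest located minimum, by 4.6 kcal/mol. Next, going from B3LYP-D3(BJ)/def2-SVP to PBE0-D3(BJ)/def2-SVP//B3LYP-D3(BJ)/def2-SVP, in electronic energy in the gas phase, lowers the barrier, counted from the reactant at its lowest located minimum, by 1.9 kcal/mol. Then, going from B3LYP-D3(BJ)/def2-SVP to ωB97X-D/6-311+G(d,p)//B3LYP-D3(BJ)/def2-SVP, in electronic energy in the gas phase, raises the barrier, counted from the reactant at its lowest located minimum, by 2.6 kcal/mol.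

One question remains open: how do the dienamine and the azadiene stand against each other?

The step has an 8.6 kcal/mol reaction energy at B3LYP-D3(BJ)/def2-SVP in the gas phase, in electronic energy, between the minima at the two ends of the path.

The calculation gives a 7.6 kcal/mol reaction energy at ωB97M-V/def2-TZVP//B3LYP-D3(BJ)/def2-SVP in the gas phase, in electronic energy, between the minima at the two ends of the path.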